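`[Ru:4]<-1(<-[C]2N(C=CN2c2c(cccc2C)C)c2c(C)cccc2C)([Cl])(<-[CH:3](=[CH2:1]1)CNc1nc(N2[C@H](C)C=C(N2)C)nc(C)n1)([Cl])=[CH:2]c1ccc(F)cc1`

The organic partner you ask about is a terminal alkene, with C3 double-bonded to C1, and it sits side-on on Ru4. C3 carries a methylene arm that runs through an amine nitrogen to a triazine ring; that ring bears a methyl group and a dimethyl dihydropyrazole ring, and neither ring takes part in the change.

Here is the step, from a ruthenium benzylidene alkene complex to a ruthenacyclobutane: `[Ru:4]<-1(<-[C]2N(C=CN2c2c(cccc2C)C)c2c(C)cccc2C)([Cl])(<-[CH:3](=[CH2:1]1)CNc1nc(N2[C@H](C)C=C(N2)C)nc(C)n1)([Cl])=[CH:2]c1ccc(F)cc1>>[Ru:4]1(<-[C]2N(c3c(C)cccc3C)C=CN2c2c(C)cccc2C)([C@@H:2]([CH2:1][C@H:3]1CNc1nc(C)nc(N2NC(C)=C[C@H]2C)n1)c1ccc(cc1)F)([Cl])[Cl]`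

The step is a cycloaddition of a bound alkene to a ruthenium-carbon double bond. At the start Ru4 holds a dixylyl imidazolylidene carbene and two chloride ligands. Both geometries and energies stem from OrbMol v2, which is a neural network potential; OrbMol v2 approximates ωB97M-V/def2-TZVPD, and a small network trained at this level on like steps corrected both geometries and energies. C2 is the benzylidene carbon, double-bonded to Ru4 and carrying a para-fluorophenyl group. The atoms to watch are Ru4, C2, C3 and C1; everything else rides along. In the drawing C2-C1 forms; the side-on hold of the alkene gives way to a bond from C3 to Ru4. Read the new ring in order: Ru4 is bonded to C2, C2 to C1, C1 to C3, and C3 back to Ru4. The imidazolylidene and both chlorides stay on the metal, C3 keeps its methylene arm, and C2 keeps its fluorophenyl group. The end drawing also marks C2 and C3 as stereocentres.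

The drawing leaves a few things open, and you can put them as questions. Does the ring carbon opposite the metal keep any contact with it? The drawing omits it, but at the end C1 is in contact with Ru4, and Ru4-C1 is 2.27 Å at the top and 2.20 Å at the finish. Which spin state are we on? All three points were treated as singlets.

Now walk through the shape. How far along is the new carbon link? At the top C2-C1 is 2.07 Å, at the finish 1.60 Å. What becomes of the old alkene link? At the top C3-C1 measures 1.42 Å; it is 1.36 Å at the outset and 1.58 Å at the finish. And the link from the metal to the benzylidene carbon? Ru4-C2 reads 1.86 Å at the top, against 1.83 Å at the outset and 1.96 Å at the finish. Meanwhile, Ru4-C3 is 2.10 Å at the top and 1.94 Å at the finish. Within the ring, the angle C2-Ru4-C3 runs from 112° through 97° at the top to 89°.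

What does all this cost in energy? The scale is gas-phase electronic energy, from the first minimum. The step has to climb a 3.4 kcal/mol barrier. The barrier belongs to one starting conformer. The step ends 1.1 kcal/mol below its start. The ruthenacyclobutane, for its part, faces a barrier that comes to 4.5 kcal/mol for the way back. One last note for your own bookkeeping: the electronic energies hold no zero-point energy.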